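`C[N:9](N)[CH3:7].N/[CH:5]=[CH:3]\N`

The bonds to be made are C7-C5 and N9-C3, the bond to be broken is C7-N9, and all three can be read from the labelled reaction `C[N:9](N)[CH3:7].N/[CH:5]=[CH:3]\N>>C[N:9](N)[CH:3](N)[CH:5](N)[CH3:7]`. The bonds that change in this step: a carbon-carbon bond forms, a carbon-nitrogen bond forms, a carbon-nitrogen bond breaks and a carbon-carbon double bond becomes a single bond; the members of its class, steps that start from two molecules, drawn from a public data set and recomputed here, share this pattern. Membership goes by the changing bonds and by which of them share an atom, not by what else the molecules bear; the largest member has 10 non-hydrogen atoms. One partner, `C[N:9]([CH3:7])N`, is a dimethylhydrazine: N9 carries two methyl groups, one of them the labelled carbon C7, and is bonded to an amino nitrogen. The other partner, `N/[CH:5]=[CH:3]\N`, is a diaminoethene: C3 and C5 are joined by the double bond, each of them bears one amino group and one hydrogen, and the two amino groups stand on the same side of that double bond as drawn. C7-N9 breaks, and each of its two atoms gains a bond to a different end of the double bond: C7 bonds to C5 and N9 bonds to C3, and C3-C5 drops to a single bond. At the saddle point the reacting atoms C3, C5, C7 and N9 form a ring of four atoms. In the product, `[CH3:7][CH:5](N)[CH:3](N)[N:9](C)N`, C5 bears the methyl carbon C7, an amino group and a hydrogen; C3 bears N9, an amino group and a hydrogen; N9 now bears C3, one methyl group and its amino nitrogen. Electronic energies in the gas phase, barriers from the separated molecules; both levels on geometries from B3LYP-D3(BJ)/def2-SVP. At B3LYP-D3(BJ)/def2-SVP this step's barrier is 75.9 kcal/mol, at ωB97M-V/def2-TZVP 80.7 kcal/mol: a move by +4.8 kcal/mol. Of its class 217 steps are computed alike: for them that move has a median of +3.7 kcal/mol, and eight of ten lie between +2.1 kcal/mol and +5.5 kcal/mol: this step lies inside that span. The barrier at B3LYP-D3(BJ)/def2-SVP with the class's median added came within 1.8 kcal/mol of the barrier at ωB97M-V/def2-TZVP in eight of ten or more of these steps: allow for as much on a next step of the class. Taken as it is, this step's barrier at B3LYP-D3(BJ)/def2-SVP misses the one at ωB97M-V/def2-TZVP by 4.8 kcal/mol; once the median is added the distance is 1.1 kcal/mol (the sum: 79.6 kcal/mol): within the allowance. This step is itself among the 217 steps counted.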